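What does the step `CN1C[C@H:2]1[C:6]#[N:5]>>CN1C[C@H:2]1[N+:5]#[C-:6]` involve, how high is its barrier, and how much should I allow for on a next step of the same kind?

The bond to make is C2-N5, and the bond to break is C2-C6. A carbon-nitrogen bond forms and a carbon-carbon bond breaks: this pattern the step shares with the other members of its class, steps that start from one molecule, all from two public data sets, all recomputed alike. For the class it counts which bonds change and which of them share an atom, nothing else in the molecule; no member has more than 10 non-hydrogen atoms.

Let us read the reactant from the drawing. It is an aziridine, a three-membered ring of one nitrogen and two carbons, and the ring nitrogen carries a methyl group. One ring carbon is a methylene group. It lies between the ring nitrogen and the other ring carbon, C2. C2 carries one hydrogen and a cyano group, and it is bonded directly to the ring nitrogen as well. The cyano group is attached through its carbon, C6, which is triply bonded to the terminal nitrogen, N5. No atom of the reactant bears a formal charge. The two changing bonds share C2, and their other ends, C6 and N5, are the two atoms of one triple bond. The product is an isocyanide. The new C2-N5 bond ties the ring to N5, which now bears a formal positive charge, while C6 is the terminal atom and bears a formal negative charge.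

Electronic energies in the gas phase, barriers from the minimum at the reactant end of the path; both levels on geometries from B3LYP-D3(BJ)/def2-SVP. -0.7 kcal/mol: by so much this step's barrier moves from M06-2X/def2-TZVP, 58.6 kcal/mol, to ωB97M-V/def2-TZVP, 57.9 kcal/mol. Over 297 steps of the class, computed alike, that change has a median of -0.6 kcal/mol; its middle eight tenths run from -1.4 kcal/mol to +2.3 kcal/mol: this step lies inside that span. Here the allowance outweighs the class's median move, -0.6 kcal/mol; the barrier at ωB97M-V/def2-TZVP of a next step computed alike is estimated by its barrier at M06-2X/def2-TZVP with the class's median added, give or take 2.9 kcal/mol: the sum lay that near in eight of ten or more of the steps counted. Left as it stands, this step's 58.6 kcal/mol at M06-2X/def2-TZVP lies 0.7 kcal/mol from its barrier at ωB97M-V/def2-TZVP; the class's median added gives a sum of 58.0 kcal/mol, 0.1 kcal/mol away: within the allowance. This step is one of the 297 steps counted.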